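Question: what separates the four paths by which `C=CC(=C)S(C)(=O)=O` and `O=C1C=CCO1` can join in a cycloaddition, and what do their transition states look like?

In `CS(=O)(=O)[C:9]([CH:4]=[CH2:6])=[CH2:1]` the methylsulfonyl group sits on C9, the inner carbon, which carries the methylene end C1 by a double bond and the vinyl arm of C4 and C6 by a single bond. In `O=C1OC[CH:5]=[CH:3]1` the alkene carbons C3 and C5 lie in a five-membered lactone ring. C3 is bonded to the carbonyl carbon, and C5 to the ring methylene that carries the ring oxygen.

Two bonds form on every path, and the two ends of the diene can meet the two alkene carbons in two ways. On the meta paths C6-C5 and C1-C3 form, as in `CS(=O)(=O)[C:9]([CH:4]=[CH2:6])=[CH2:1].O=C1OC[CH:5]=[CH:3]1>>CS(=O)(=O)[C:9]1=[CH:4][CH2:6][C@@H:5]2COC(=O)[C@@H:3]2[CH2:1]1`. On the para paths C6-C3 and C1-C5 form, as in `CS(=O)(=O)[C:9]([CH:4]=[CH2:6])=[CH2:1].O=C1OC[CH:5]=[CH:3]1>>CS(=O)(=O)[C:9]1=[CH:4][CH2:6][C@@H:3]2C(=O)OC[C@@H:5]2[CH2:1]1`. Each pairing has an endo and an exo path, and on all four the reacting atoms form a ring of six atoms. In each of them C4-C9 rises to a double bond, C6-C4 drops to a single bond, C9-C1 drops to a single bond and C3-C5 drops to a single bond.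

From the structures the forecaster reasoned that the sulfonyl group would polarize the diene, with C1 the most strongly polarized terminus and C6 the less affected one. The forecaster expected that the lactone carbonyl would make C5 the most responsive site of the dienophile. The forecaster argued that pairing C1 with C5 and C6 with C3 would be the better match, and that the meta paths should lie higher. The forecaster thought that the lactone carbonyl would interact with the diene on the endo approach, and that endo should lie slightly below exo for each pairing. The choice of pairing was expected to be the larger effect. The forecaster expected that the barriers would rise from endo para through exo para and endo meta to exo meta.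

Unless something else is named, an energy here is an electronic energy at ωB97M-V/def2-TZVP on geometries from B3LYP-D3(BJ)/def2-SVP in the gas phase, and a barrier is counted from the separated molecules. On the ordering of the four paths, the blind forecast that the barriers would rise in the order the endo para path, the exo para path, the endo meta path and the exo meta path stays open: the calculation does not settle it: in rising order of the barrier in electronic energy above the separated molecules at ωB97M-V/def2-TZVP//B3LYP-D3(BJ)/def2-SVP in the gas phase: the endo meta path, 16.7 kcal/mol, and the endo para path, 16.8 kcal/mol, and the exo para path, 17.2 kcal/mol, and the exo meta path, 17.4 kcal/mol, about the same.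

These four values span a range of 0.7 kcal/mol between the lowest and the highest value of the barrier in electronic energy above the separated molecules at ωB97M-V/def2-TZVP//B3LYP-D3(BJ)/def2-SVP in the gas phase in the series. Now the two endo paths side by side: the barrier in electronic energy above the separated molecules at ωB97M-V/def2-TZVP//B3LYP-D3(BJ)/def2-SVP in the gas phase of the endo para path and that of the endo meta path lie 0.1 kcal/mol apart, which counts as about the same. The endo meta path and the endo para path lie too close to name a winner. The exo para path comes next: the barrier in electronic energy above the separated molecules at ωB97M-V/def2-TZVP//B3LYP-D3(BJ)/def2-SVP in the gas phase of the exo para path and that of the endo meta path lie 0.5 kcal/mol apart, which counts as about the same. The exo meta path remains: the barrier in electronic energy above the separated molecules at ωB97M-V/def2-TZVP//B3LYP-D3(BJ)/def2-SVP in the gas phase of the exo meta path and that of the endo meta path lie 0.7 kcal/mol apart, which counts as about the same.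

What do the transition states themselves look like? By bond order is meant the Wiberg bond order in the IAO basis, by charge the IAO charge, at B3LYP-D3(BJ)/def2-SVP. The transition state is early in all four paths.

At the meta saddle points the bonds to watch are C6-C5 and C1-C3. C1-C3 at the transition state of the endo meta path, 2.36 Å, is longer than C6-C5, 2.17 Å. C6-C5 at the transition state of the exo meta path, 2.27 Å, and C1-C3, 2.25 Å, are about the same, and C6-C5 and C1-C3 are about equally far along at the transition state of the exo meta path. At the para saddle points the bonds to watch are C6-C3 and C1-C5. C1-C5 at the transition state of the endo para path, 2.16 Å, is shorter than C6-C3, 2.35 Å, while C6-C3 at the transition state of the exo para path, 2.38 Å, is longer than C1-C5, 2.16 Å.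

Turning to the charges, in rising order of the charge on C1 at the transition state: the endo para path, -0.25 e, and the exo para path, -0.25 e, about the same; the endo meta path, -0.22 e, and the exo meta path, -0.22 e, about the same. The meta paths show a charge of -0.26 e on C6 at the transition state of the endo meta path and a charge of -0.25 e on C6 at the transition state of the exo meta path. The para paths show a charge of -0.23 e on C6 at the transition state of the endo para path and a charge of -0.23 e on C6 at the transition state of the exo para path.

Beyond the saddle points stand the products: in rising order of the reaction energy in electronic energy between the separate, relaxed molecules of the two sides at ωB97M-V/def2-TZVP//B3LYP-D3(BJ)/def2-SVP in the gas phase: the endo meta path, -48.1 kcal/mol, and the exo meta path, -48.1 kcal/mol, and the endo para path, -48.0 kcal/mol, and the exo para path, -48.0 kcal/mol, about the same.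

Last come the barriers at the level of the geometries. The meta paths have a barrier on the endo meta path of 9.1 kcal/mol in electronic energy above the separated molecules at B3LYP-D3(BJ)/def2-SVP in the gas phase and a barrier on the exo meta path of 10.9 kcal/mol in electronic energy above the separated molecules at B3LYP-D3(BJ)/def2-SVP in the gas phase. The para paths have a barrier on the endo para path of 8.6 kcal/mol in electronic energy above the separated molecules at B3LYP-D3(BJ)/def2-SVP in the gas phase and a barrier on the exo para path of 10.6 kcal/mol in electronic energy above the separated molecules at B3LYP-D3(BJ)/def2-SVP in the gas phase.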